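`C[C:8]1=[CH:12][CH2:1][CH2:13][CH:5]=[C:3]1C=O.C[C:9]#[C:7]C`

Look at the reaction and ask which bonds at H1 and H13 have to be made and which broken: `C[C:8]1=[CH:12][CH2:1][CH2:13][CH:5]=[C:3]1C=O.C[C:9]#[C:7]C>>C[c:8]1[cH:12][cH:1][cH:13][cH:5][c:3]1C=O.C/[CH:9]=[CH:7]\C`. The step drawn here, read from left to right, is a transfer of two hydrogens from a cyclohexadiene to an alkyne, drawn as one step.

What is new on the product side? H1-C9 and H13-C7 are the new bonds. What is gone? H1-C1 and C13-H13 break. H1 passes from C1 to C9, and H13 passes from C13 to C7.

Now the molecules. The first reactant is a six-membered carbon ring with two double bonds. Those double bonds are C8-C12 and C5-C3, and C8 and C3 are neighbours in the ring. C8 carries a methyl group and C3 an aldehyde group. C1 and C13 are bonded to each other, and each holds two hydrogens as drawn, one of which leaves. The second reactant is an alkyne of four carbons: C9-C7 is the triple bond, and C9 and C7 each carry a methyl group.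

And the products? One is a benzene ring with the methyl and aldehyde groups on neighbouring carbons. In it C1-C13, C1-C12, C13-C5 and C8-C3 gain double-bond character, and C8-C12 and C5-C3 are ring bonds of that benzene ring. The other is an alkene: C9-C7 is drawn double there, each of its carbons holds one hydrogen and one methyl group, and the two methyl groups stand cis.

The energies are electronic, in the gas phase; both levels are run on one set of geometries, from B3LYP-D3(BJ)/def2-SVP; each reaction energy is taken between the separate, relaxed molecules of the two sides. For this step the calculation gives a reaction energy of -41.6 kcal/mol at M06-2X/def2-TZVP and of -42.6 kcal/mol at ωB97M-V/def2-TZVP, a shift of -1.0 kcal/mol. Among the 46 steps counted for this class, the shift has its median at -0.8 kcal/mol; -1.2 kcal/mol to -0.2 kcal/mol holds eight of ten; this step, one of those counted, lies inside that span. With a further step of this class in hand, the class's rule gives that step's reaction energy at ωB97M-V/def2-TZVP as the one at M06-2X/def2-TZVP less 0.8 kcal/mol, give or take 0.6 kcal/mol, as far as that span reaches from the median; such a margin covers the move from one level to the other and says nothing of the error left at the second; in this class the margin exceeds half of the median shift (0.6 kcal/mol against 0.8 kcal/mol): eight of ten counted steps shift the same way, by anything from -1.2 kcal/mol to -0.2 kcal/mol, so the rule gives the direction rather than the size. Applied to this step, the rule turns -41.6 kcal/mol into -42.4 kcal/mol (less 0.8 kcal/mol); the value computed at ωB97M-V/def2-TZVP is -42.6 kcal/mol; the two values lie 0.2 kcal/mol apart, inside the margin; if the 0.8 kcal/mol is left out, the gap comes to 1.0 kcal/mol.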